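`CC(C)[N:7]=[N+:2]=[N-:3].C/[CH:9]=[CH:6]\[N+](=O)[O-]`

An isopropyl group sits on N7 of the azide, a nitro group on C6 of the alkene and a methyl group on C9: `CC(C)[N:7]=[N+:2]=[N-:3].C/[CH:9]=[CH:6]\[N+](=O)[O-]>>CC(C)[N:7]1[N:2]=[N:3][C@H:6]([N+](=O)[O-])[C@@H:9]1C`. N3 is the terminal nitrogen of the azide and N2 the central one, and C6 and C9 each carry one hydrogen. Two bonds form, N7-C9 and N3-C6, and a ring of five atoms closes in the product. C9-C6 drops to a single bond, and N7-N2 drops to a single bond. The step drawn here, read from left to right, is a 1,3-dipolar cycloaddition of an azide to an alkene. The saddle point and the minima on both sides were optimised at B3LYP-D3(BJ)/def2-SVP, and every other level is a single point on those geometries. How high is the barrier to this step? And how far does that number differ from level to level? The level here is B3LYP-D3(BJ)/def2-SVP in the gas phase and the kind of energy electronic energy, save where another is named; a barrier is measured from the separated molecules.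

Five other levels stand beside the geometry's own. Two of them keep its basis set. For the first of these, in electronic energy in the gas phase, the change from B3LYP-D3(BJ)/def2-SVP to B3LYP/def2-SVP//B3LYP-D3(BJ)/def2-SVP raises the barrier, counted from the separated molecules, by 8.3 kcal/mol. For the second, in electronic energy in the gas phase, the change from B3LYP-D3(BJ)/def2-SVP to PBE0-D3(BJ)/def2-SVP//B3LYP-D3(BJ)/def2-SVP moves the barrier, counted from the separated molecules, by 0.6 kcal/mol, which counts as about the same. The next two levels share a second basis set. Here, in electronic energy in the gas phase, the change from B3LYP-D3(BJ)/def2-SVP to M06-2X/def2-TZVP//B3LYP-D3(BJ)/def2-SVP raises the barrier, counted from the separated molecules, by 7.7 kcal/mol. Beside it, in electronic energy in the gas phase, the change from B3LYP-D3(BJ)/def2-SVP to ωB97M-V/def2-TZVP//B3LYP-D3(BJ)/def2-SVP raises the barrier, counted from the separated molecules, by 5.5 kcal/mol. The remaining level has a basis set of its own, and in electronic energy in the gas phase, the change from B3LYP-D3(BJ)/def2-SVP to ωB97X-D/6-311+G(d,p)//B3LYP-D3(BJ)/def2-SVP raises the barrier, counted from the separated molecules, by 4.6 kcal/mol.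

The barriers themselves come in the same order of levels. The shifts start from an 11.1 kcal/mol barrier at B3LYP-D3(BJ)/def2-SVP in the gas phase, in electronic energy, above the separated molecules. The two levels on the shared basis set give a 19.4 kcal/mol barrier at B3LYP/def2-SVP//B3LYP-D3(BJ)/def2-SVP in the gas phase, in electronic energy, above the separated molecules and a 10.5 kcal/mol barrier at PBE0-D3(BJ)/def2-SVP//B3LYP-D3(BJ)/def2-SVP in the gas phase, in electronic energy, above the separated molecules. Those on the second basis set have an 18.8 kcal/mol barrier at M06-2X/def2-TZVP//B3LYP-D3(BJ)/def2-SVP in the gas phase, in electronic energy, above the separated molecules and a 16.6 kcal/mol barrier at ωB97M-V/def2-TZVP//B3LYP-D3(BJ)/def2-SVP in the gas phase, in electronic energy, above the separated molecules. The remaining level gives a 15.7 kcal/mol barrier at ωB97X-D/6-311+G(d,p)//B3LYP-D3(BJ)/def2-SVP in the gas phase, in electronic energy, above the separated molecules.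

What remains is the other end of the path: where does the ring product lie against the two separate reactants? The geometry's own level has a reaction energy of -26.5 kcal/mol at B3LYP-D3(BJ)/def2-SVP in the gas phase, in electronic energy, between the separate, relaxed molecules of the two sides. The two levels on its basis set give a reaction energy of -18.7 kcal/mol at B3LYP/def2-SVP//B3LYP-D3(BJ)/def2-SVP in the gas phase, in electronic energy, between the separate, relaxed molecules of the two sides and a reaction energy of -34.3 kcal/mol at PBE0-D3(BJ)/def2-SVP//B3LYP-D3(BJ)/def2-SVP in the gas phase, in electronic energy, between the separate, relaxed molecules of the two sides. The pair on the second basis set has a reaction energy of -26.3 kcal/mol at M06-2X/def2-TZVP//B3LYP-D3(BJ)/def2-SVP in the gas phase, in electronic energy, between the separate, relaxed molecules of the two sides and a reaction energy of -30.0 kcal/mol at ωB97M-V/def2-TZVP//B3LYP-D3(BJ)/def2-SVP in the gas phase, in electronic energy, between the separate, relaxed molecules of the two sides. The remaining level closes the series with a reaction energy of -30.5 kcal/mol at ωB97X-D/6-311+G(d,p)//B3LYP-D3(BJ)/def2-SVP in the gas phase, in electronic energy, between the separate, relaxed molecules of the two sides.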